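For the step `CS(=O)(=O)[N:4]=[N+:5]=[N-:1].C[C:2](C)=[CH:7][N+](=O)[O-]>>CS(=O)(=O)[N:4]1[N:5]=[N:1][C:2](C)(C)[C@H:7]1[N+](=O)[O-]`, how much does the barrier differ from one level of theory to another when the geometries stay the same?

Two bonds form, N4-C7 and N1-C2, and no bond breaks. N4-N5 drops to a single bond, and C7-C2 drops to a single bond. In the azide `CS(=O)(=O)[N:4]=[N+:5]=[N-:1]`, N4 is the nitrogen that carries the sulfonyl group, N1 is the terminal nitrogen, and N5 stands between them. In the alkene `C[C:2](C)=[CH:7][N+](=O)[O-]`, C7 carries the nitro group and one hydrogen, while C2 carries two methyl groups. N4 therefore becomes bonded to the carbon with the nitro group, and N1 to the carbon with the two methyl groups. The product `C[C:2]1(C)[N:1]=[N:5][N:4](S(C)(=O)=O)[C@@H:7]1[N+](=O)[O-]` is a five-membered ring that runs through N4, N5, N1, C2 and C7, with the sulfonyl group on N4 and the nitro group on C7.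

As drawn, from left to right, this step is a 1,3-dipolar cycloaddition of an azide to an alkene.

The saddle point and the minima on both sides were optimised at B3LYP-D3(BJ)/def2-SVP. At the saddle point the reacting atoms form a ring of five atoms. The levels M06-2X/6-31G(d), PBE0-D3(BJ)/def2-TZVP and ωB97M-V/def2-TZVP are single points on those same geometries.

Three questions are open. What does each single-point level do to the barrier of the geometry's own level? How high is the barrier at each level? What is the reaction energy at each level?

The level is B3LYP-D3(BJ)/def2-SVP in the gas phase, the energies are given in electronic energy and a barrier is counted from the separated molecules, unless something else is named.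

The shifts come ahead of the barriers themselves. For the first single-point level, from B3LYP-D3(BJ)/def2-SVP to M06-2X/6-31G(d)//B3LYP-D3(BJ)/def2-SVP the barrier, counted from the separated molecules, rises by 4.4 kcal/mol; both barriers are in electronic energy in the gas phase. The second single-point level has its own shift: from B3LYP-D3(BJ)/def2-SVP to PBE0-D3(BJ)/def2-TZVP//B3LYP-D3(BJ)/def2-SVP the barrier, counted from the separated molecules, rises by 6.1 kcal/mol; both barriers are in electronic energy in the gas phase. The third completes the set: from B3LYP-D3(BJ)/def2-SVP to ωB97M-V/def2-TZVP//B3LYP-D3(BJ)/def2-SVP the barrier, counted from the separated molecules, rises by 8.5 kcal/mol; both barriers are in electronic energy in the gas phase.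

The barriers themselves come in the same order of levels, with the geometry's own level at the head. The barrier in electronic energy above the separated molecules in the gas phase, always with the saddle point and the minima on both sides as optimised at B3LYP-D3(BJ)/def2-SVP, comes to 14.6 kcal/mol at B3LYP-D3(BJ)/def2-SVP, 19.0 kcal/mol at M06-2X/6-31G(d), 20.7 kcal/mol at PBE0-D3(BJ)/def2-TZVP and 23.1 kcal/mol at ωB97M-V/def2-TZVP.

The last question concerns the two ends of the path. The geometry's own level yields a reaction energy of -29.6 kcal/mol at B3LYP-D3(BJ)/def2-SVP in the gas phase, in electronic energy, between the separate, relaxed molecules of the two sides. The first single point yields a reaction energy of -36.1 kcal/mol at M06-2X/6-31G(d)//B3LYP-D3(BJ)/def2-SVP in the gas phase, in electronic energy, between the separate, relaxed molecules of the two sides. The second single point yields a reaction energy of -29.8 kcal/mol at PBE0-D3(BJ)/def2-TZVP//B3LYP-D3(BJ)/def2-SVP in the gas phase, in electronic energy, between the separate, relaxed molecules of the two sides. The third single point yields a reaction energy of -32.7 kcal/mol at ωB97M-V/def2-TZVP//B3LYP-D3(BJ)/def2-SVP in the gas phase, in electronic energy, between the separate, relaxed molecules of the two sides.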